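`[RhH2+:6]<-1<-2(<-[CH:3](=[CH2:4]2)c2[n:1]c3c(cccc3n2OCC=C)C)(<-[P:2](c2c(cccc2)[P:5]1(C)C)(C)C)<-[OH:7]C`

The organic partner is a benzimidazole with a vinyl group on the carbon between its two nitrogens, and that vinyl group sits side-on on Rh6 through C3 and C4. You asked what happens to it in this step, and the drawing gives the first answer: `[RhH2+:6]<-1<-2(<-[CH:3](=[CH2:4]2)c2[n:1]c3c(cccc3n2OCC=C)C)(<-[P:2](c2c(cccc2)[P:5]1(C)C)(C)C)<-[OH:7]C>>[RhH+:6]<-1(<-[OH:7]C)([C@@H:3](c2[n:1]c3c(cccc3n2OCC=C)C)[CH3:4])<-[P:2](c2ccccc2[P:5]1(C)C)(C)C`

As drawn, the step is an insertion of an alkene into one rhodium-hydrogen bond of a cationic dihydride. At the start Rh6 bears bis(dimethylphosphino)benzene and methanol. The source of the energies and coordinates is OrbMol v2 (a neural network potential). The benzimidazole has two further groups: the nitrogen opposite N1 carries an allyloxy chain, and a methyl group sits on the benzene ring, next to the carbon attached to N1. Rh6 also carries a second hydrogen, which stays in place throughout. Now watch the atoms that move: C4-H6 forms, and Rh6-H6 and Rh6-C4 pass into an agostic contact. In the end form, C4 has become a methyl group, and C3 sits on Rh6 as the carbon of an alkyl ligand, carrying the benzimidazole and a hydrogen.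

The drawing leaves some questions open. Must the alkene turn before H6 can travel? The alkene starts lined up with the bond from Rh6 to H6, so no turn is in the barrier. Does H6 leave the metal entirely once it reaches C4? The drawing leaves it out, but at the end H6 and C4 are still held by Rh6, an agostic contact. Does the methanol hydrogen H7 reach the ring nitrogen N1? The contact H7···N1 runs from 1.7 Å before the step to 1.7 Å in the transition state and to 1.6 Å after the step.

Now follow the shape through the three points, starting with H6. Rh6-H6 stands at 1.63 Å in the transition state, against 1.58 Å before the step and 1.90 Å after the step. After the step C4-H6 reads 1.17 Å. No length is given for C4-H6 at the saddle, where the method is less sure. Turn next to the carbons of the former alkene. Rh6-C4 is 2.24 Å before the step, 2.24 Å at the transition state and 2.36 Å after the step. C3-C4 is 1.38 Å before the step, 1.42 Å at the saddle and 1.50 Å after the step. Rh6-C3 moves from 2.17 Å in the transition structure to 2.08 Å after the step. The two phosphorus atoms finish the picture. At the transition state Rh6-P2 stands at 2.30 Å; it is 2.35 Å before the step and 2.21 Å after the step. Rh6-P5 goes from 2.25 Å before the step to 2.28 Å in the transition structure and to 2.33 Å after the step.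

Last come the energies. OrbMol v2 imitates ωB97M-V/def2-TZVPD, and a small network taught at this level on similar steps corrected the electronic energies. What surrounds the complex in this calculation? The complex holds a single positive charge in all, with no counterion. Zero-point energy is left out of the electronic energies, and a hydrogen moves in this step. Barriers start from the starting minimum, in gas-phase electronic energy. The step costs a climb of 3.6 kcal/mol to the saddle point. The path was followed from a single initial conformer. Forms with the ligands rearranged were not computed. Counted from the start, the final form is 3.1 kcal/mol lower. From there, the end form faces a return barrier of 6.7 kcal/mol.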